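`C/[CH:8]=[CH:6]/[CH2:9][O:5]/[CH:3]=[CH:2]\C(N)=O`

Notes to self on what "the barrier" means for this rearrangement. The ring in which the bonds change has six atoms: C2, C3, O5, C9, C6 and C8. The reactant is `C/[CH:8]=[CH:6]/[CH2:9][O:5]/[CH:3]=[CH:2]\C(N)=O`, an allyl vinyl ether with a primary amide group on C2 and a methyl group on C8. The product is `C[C@@H:8]([CH:6]=[CH2:9])[C@@H:2](C(N)=O)[CH:3]=[O:5]`. Reading the two drawings side by side: C2-C8 forms and O5-C9 breaks. C3-O5 rises to a double bond, which gives the aldehyde, and C9-C6 rises to a double bond, which gives the terminal vinyl group. C2-C3 drops to a single bond and C6-C8 drops to a single bond. The six reacting atoms take a boat shape at the transition state, with the amide carbonyl group s-trans to the reacting C2-C3 double bond.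

One molecule, one saddle point. How high is the climb? Which number is meant when I write "the barrier" in my notebook? How far does it move with the kind of energy, and with the point from which I count?

Convention to fix before anything is quoted: unless something else is named, an energy here is an electronic energy at ωB97M-V/def2-TZVP on geometries from B3LYP-D3(BJ)/def2-SVP in the gas phase, and a barrier is counted from the reactant at its lowest located minimum. On that footing the calculation finds a 30.6 kcal/mol barrier in electronic energy above the reactant at its lowest located minimum at ωB97M-V/def2-TZVP//B3LYP-D3(BJ)/def2-SVP in the gas phase.

Now the kinds of energy, one after another. With the vibrational ground level included, going from electronic energy to electronic energy with zero-point energy at B3LYP-D3(BJ)/def2-SVP in the gas phase lowers the barrier, counted from the reactant at its lowest located minimum, by 1.3 kcal/mol. The next kind is thermal: going from electronic energy to enthalpy at B3LYP-D3(BJ)/def2-SVP in the gas phase lowers the barrier, counted from the reactant at its lowest located minimum, by 1.8 kcal/mol. Then the free energy, where going from electronic energy to free energy (harmonic, 1 atm) at B3LYP-D3(BJ)/def2-SVP in the gas phase moves the barrier, counted from the reactant at its lowest located minimum, by 0.8 kcal/mol, which counts as about the same. The soft vibrations can be handled in another way, and then going from electronic energy to free energy (low modes after Grimme, 1 atm) at B3LYP-D3(BJ)/def2-SVP in the gas phase moves the barrier, counted from the reactant at its lowest located minimum, by 0.1 kcal/mol, which counts as about the same.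

The standard state is the agreed reference concentration of each dissolved species, one mole per litre by custom, as opposed to the reference pressure used for a gas.

Next, the starting point of the count. The path that runs back from the saddle point ends in a minimum of its own, and from that minimum the computed climb is a 26.3 kcal/mol barrier in electronic energy above the minimum at the reactant end of the path at ωB97M-V/def2-TZVP//B3LYP-D3(BJ)/def2-SVP in the gas phase. So whenever I quote a number for this step, I write down from which of the two minima it is counted.

Finally, the value on the molar reference, which for this saddle point comes out as a 31.4 kcal/mol barrier in free energy (harmonic, 1 M) above the reactant at its lowest located minimum at ωB97M-V/def2-TZVP//B3LYP-D3(BJ)/def2-SVP in the gas phase.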